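Study notes. Groups at the reacting atoms, read straight off the drawing: `C[C:6]([O:4][CH2:1][C:8](c1ccc(C(F)(F)F)cc1)=[CH2:5])=[S:9]>>C[C:6](=[O:4])[S:9][CH2:5][C:8](c1ccc(C(F)(F)F)cc1)=[CH2:1]`. The step drawn here, read from left to right, is a [3,3] rearrangement of an O-allylic thiono compound to the S-allylic thiolo compound, drawn as one step.

Left side, `C[C:6]([O:4][CH2:1][C:8](c1ccc(C(F)(F)F)cc1)=[CH2:5])=[S:9]`: C6 carries a methyl group, a double bond to S9 and a single bond to O4. O4 has its second bond to C1, a methylene carbon, and C1 is bonded to C8. C8 bears a phenyl ring with a trifluoromethyl group para to C8, and it has a double bond to C5, the methylene end of the alkene. That aryl group stands on the middle atom of the allylic unit C1, C8, C5, and neither end of this unit carries a substituent beyond its two hydrogens. On this side S9 is bonded to C6 alone, and C5 has no bond to a heteroatom.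

Right side, `C[C:6](=[O:4])[S:9][CH2:5][C:8](c1ccc(C(F)(F)F)cc1)=[CH2:1]`: C6 is a carbonyl carbon, double-bonded to O4 and single-bonded to S9. S9 has its second bond to C5, and C5 is bonded to C8. C8 has a double bond to C1, which is the methylene end of the alkene on this side. O4 is bonded to C6 alone.

S9-C5 forms, a new bond on the product side. O4-C1 breaks. C6-O4 rises to a double bond, and S9-C6 drops to a single bond. C1-C8 rises to a double bond, and C8-C5 drops to a single bond. Both molecules are drawn neutral, and the two are isomers.

The comparison is of electronic energies in the gas phase; reaction energies are differences between the reactant and the product, each at its lowest located minimum; the two levels differ in how the energy is computed, not in the structures: the geometries are those of B3LYP-D3(BJ)/def2-SVP. For this step the calculation gives a reaction energy of -12.7 kcal/mol at B3LYP-D3(BJ)/def2-SVP and of -14.8 kcal/mol at B3LYP-D3(BJ)/def2-TZVP: the reaction energy shifts by -2.1 kcal/mol. Over 367 counted steps of this class, the same change of level shifts the reaction energy by -2.3 kcal/mol in the median, by -2.7 kcal/mol to -1.8 kcal/mol in eight of ten; among those counted, this step lies inside that span. As to a further step of the class, the estimate of the reaction energy at B3LYP-D3(BJ)/def2-TZVP is the value at B3LYP-D3(BJ)/def2-SVP less 2.3 kcal/mol, usually to within 0.5 kcal/mol (how far that span reaches from its median); the margin tells how well the one level can stand in for the other in this class, not how accurate either is. This step by the rule: -12.7 kcal/mol less 2.3 kcal/mol comes to -15.0 kcal/mol, against -14.8 kcal/mol at B3LYP-D3(BJ)/def2-TZVP; the two values lie 0.2 kcal/mol apart, inside the margin; the rule aside, 2.1 kcal/mol separates the value at B3LYP-D3(BJ)/def2-SVP from the value at B3LYP-D3(BJ)/def2-TZVP.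

How often such an estimate holds was counted on some computed cases of the class; for further cases it may hold less often.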